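Student: My barrier for this rearrangement comes from a single level of theory; how far does the number differ at the other levels we have?

Let us begin with the step itself, `CO[C:1](=[CH2:3])[O:5][CH2:8]/[CH:7]=[CH:2]/Cl>>CO[C:1]([CH2:3][C@H:2](Cl)[CH:7]=[CH2:8])=[O:5]`. In the reactant `[CH2:3]=[C:1](OC)[O:5][CH2:8]/[CH:7]=[CH:2]/Cl`, C1 carries a methoxy group, the terminal methylene C3 through a double bond, and the oxygen O5. O5 is bonded to the methylene C8, C8 to C7, and C7 is doubly bonded to C2, which bears the chlorine. Six atoms make up the chain that reacts: C3, C1, O5, C8, C7 and C2. Its two ends are C3 and C2.

In the product `[CH2:8]=[CH:7][C@@H:2](Cl)[CH2:3][C:1](=[O:5])OC`, those two ends are joined. C3-C2 forms and O5-C8 breaks. C1-O5 rises to a double bond, which turns C1 into the carbon of a methyl ester, and C8-C7 rises to a double bond, which leaves a vinyl group on C2. C3-C1 drops to a single bond, and C7-C2 drops to a single bond. C2 ends with four different neighbours, the chlorine among them, and so becomes a stereocentre.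

At the saddle point the reacting atoms form a ring of six atoms, in a boat shape. That saddle point and the minima on both sides of it were optimised at B3LYP-D3(BJ)/def2-SVP in the gas phase. The other two levels are single points on those structures.

Two questions are then open. What does going to each of the other levels do to the barrier? And how high is the barrier at each of them?

A convention comes before any energy: unless something else is named, an energy here is an electronic energy at B3LYP-D3(BJ)/def2-SVP in the gas phase, and a barrier is counted from the reactant at its lowest located minimum.

Now the shifts, with the same basis set to start with. In the calculation, going from B3LYP-D3(BJ)/def2-SVP to ωB97X-D/def2-SVP//B3LYP-D3(BJ)/def2-SVP, in electronic energy in the gas phase, raises the barrier, counted from the reactant at its lowest located minimum, by 7.0 kcal/mol. With the triple-zeta basis set in its place, going from B3LYP-D3(BJ)/def2-SVP to ωB97X-D/def2-TZVP//B3LYP-D3(BJ)/def2-SVP, in electronic energy in the gas phase, raises the barrier, counted from the reactant at its lowest located minimum, by 5.8 kcal/mol.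

That leaves the heights themselves, in the same order of levels. For this rearrangement, the barrier in electronic energy above the reactant at its lowest located minimum in the gas phase, always with the saddle point and the minima on both sides as optimised at B3LYP-D3(BJ)/def2-SVP, comes to 22.7 kcal/mol at B3LYP-D3(BJ)/def2-SVP, 29.7 kcal/mol at ωB97X-D/def2-SVP and 28.5 kcal/mol at ωB97X-D/def2-TZVP.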